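In `C[C:8](=[O:3])/[CH:4]=[CH:2]\[O:1][SiH:7](C)C>>C/[C:8]([O:3][SiH:7](C)C)=[CH:4]/[CH:2]=[O:1]` one bond has to be made and one has to be broken. O3-Si7 forms. O1-Si7 breaks. The step drawn here, read from left to right, is a 1,5-shift of a silyl group between the two oxygens of a silyl enol ether of a 1,3-dicarbonyl compound.

What is the molecule on the left? It is an open chain with three carbons between two oxygens. O3 is the oxygen of a ketone at C8, joined to C8 by a double bond and to nothing else. O1 is an ether oxygen, joined to C2 on one side and to Si7 on the other. C4 stands between C8 and C2, and a double bond joins C4 and C2.

What is the molecule on the right? It holds the same atoms, joined differently. O3 is now the ether oxygen, joined to C8 and to Si7. O1 is now the oxygen of an aldehyde at C2, joined to C2 by a double bond and to nothing else. The double bond of the carbon chain now joins C8 and C4.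

Which other bonds change as the silyl group crosses from one oxygen to the other? Four bonds of the chain change their drawn order. C8-C4 rises to a double bond, and C2-O1 rises to a double bond. O3-C8 drops to a single bond, and C4-C2 drops to a single bond. With O3-Si7 and O1-Si7, that makes six bonds that change in the same step.

What do the reacting atoms bear? Si7 carries two methyl groups and one hydrogen on both sides of the arrow, and only its oxygen partner changes. C8 bears a methyl group, which stays in place. C4 bears one hydrogen, and C2 bears one hydrogen. The two ends of the chain therefore differ: the methyl group stands on C8, and a hydrogen stands on C2.

How are the double bonds drawn? On the left, O1 and C8 stand on the same side of the double bond between C4 and C2. On the right, O3 and C2 stand on the same side of the double bond between C8 and C4.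

At B3LYP-D3(BJ)/def2-SVP in the gas phase: electronic energies, counted from the minimum at the reactant end of the path; a bond's progress is the share made of its change in Wiberg bond order between the path's two ends. 7.8 kcal/mol up to the saddle point, 0.0 kcal/mol from end to end of the path. At the saddle point O3-Si7 measures 1.94 Å (bond order 0.45) and O1-Si7 measures 1.93 Å (bond order 0.45).

At the saddle point the two forming and breaking bonds have come 49% of their way on the mean; its class, 31 steps computed alike, has a median of 50%, with eight of ten from 49% to 50%: this step lies at the lower edge of that span, within a point of its end. Cut in two at their median reaction energy, +0.7 kcal/mol, these steps stand so: the less uphill half has its saddle points at a median of 49%, the other half at 50%: within a point of each other: in this class the two halves do not part; this step is of the less uphill half. Its class beside two others computed alike, in the order of their median reaction energies; each gives that median and the median of how far the bonds have come at the saddle points: 127 steps of the kind a 1,2-shift of hydrogen in a singlet carbene: -55.2 kcal/mol, 48%; 60 steps of the kind a 1,3-dipolar cycloaddition of a diazo compound to an imine: -14.4 kcal/mol, 38%; this step's own class, 31 steps: +0.7 kcal/mol, 50%. Eight of ten or more of the steps of this step's class keep within one point of its median; allow for as much on a next step of the class.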